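`O=[C:7]1[CH:4]=[C:5](C(F)(F)F)[C@@H:1]1c1cccnc1`

Start with what is drawn. The ring has four members. C1 carries a pyridyl group and is bonded to the carbonyl carbon C7; C5, also bonded to C1, carries the trifluoromethyl group; C4 carries a hydrogen and lies between C5 and C7. The step as drawn is `O=[C:7]1[CH:4]=[C:5](C(F)(F)F)[C@@H:1]1c1cccnc1>>O=[C:7]=[CH:4]/[C:5](C(F)(F)F)=[CH:1]/c1cccnc1`.

As drawn, from left to right, this step is an electrocyclic ring opening of a cyclobutenone to a vinylketene.

C7-C1 breaks, C7-C4 rises to a double bond, C5-C1 rises to a double bond and C4-C5 drops to a single bond.

What can be judged from these structures before any energy is known? The forecaster expected the pyridyl group to ease the opening, since conjugation should stabilise the developing p orbital on C1 at the transition state. The trifluoromethyl group on C5 was expected to leave the barrier nearly untouched. The forecaster therefore expected a barrier a little below that of a bare cyclobutenone. The forecaster argued that giving up a carbon-carbon sigma bond for a ketene pi bond should cost energy. It expected conjugation of the open form with the pyridyl ring to offset part of that cost, and it expected a product slightly above the reactant.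

A number means nothing until its terms are fixed. Unless something else is named, an energy here is an electronic energy at ωB97M-V/def2-TZVP on geometries from B3LYP-D3(BJ)/def2-SVP in the gas phase, and a barrier is counted from the reactant at its lowest located minimum.

How high is the saddle point? The calculation arrives at a barrier in electronic energy above the reactant at its lowest located minimum at ωB97M-V/def2-TZVP//B3LYP-D3(BJ)/def2-SVP in the gas phase that comes to 24.6 kcal/mol. The blind forecast of 27.0 kcal/mol for the barrier in electronic energy above the reactant at its lowest located minimum at ωB97M-V/def2-TZVP//B3LYP-D3(BJ)/def2-SVP in the gas phase came out 2.4 kcal/mol too high.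

Is a bare electronic energy the right measure, though? With the vibrational ground state counted, the calculation has a barrier in electronic energy with zero-point energy above the reactant at its lowest located minimum at ωB97M-V/def2-TZVP//B3LYP-D3(BJ)/def2-SVP in the gas phase that comes to 23.0 kcal/mol.

The enthalpy of activation is the heat content of the saddle point minus that of the reactant, with zero-point and thermal vibrational energy included. For this opening there is a barrier in enthalpy above the reactant at its lowest located minimum at ωB97M-V/def2-TZVP//B3LYP-D3(BJ)/def2-SVP in the gas phase that comes to 23.0 kcal/mol.

And the free energy? Treating every mode as harmonic yields a barrier in free energy (harmonic, 1 atm) above the reactant at its lowest located minimum at ωB97M-V/def2-TZVP//B3LYP-D3(BJ)/def2-SVP in the gas phase that comes to 23.6 kcal/mol. How much hangs on the low modes? Their treatment after Grimme leaves a barrier in free energy (low modes after Grimme, 1 atm) above the reactant at its lowest located minimum at ωB97M-V/def2-TZVP//B3LYP-D3(BJ)/def2-SVP in the gas phase that comes to 23.2 kcal/mol.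

What of the standard state? The harmonic treatment now yields a barrier in free energy (harmonic, 1 M) above the reactant at its lowest located minimum at ωB97M-V/def2-TZVP//B3LYP-D3(BJ)/def2-SVP in the gas phase that comes to 23.6 kcal/mol. The treatment after Grimme yields a barrier in free energy (low modes after Grimme, 1 M) above the reactant at its lowest located minimum at ωB97M-V/def2-TZVP//B3LYP-D3(BJ)/def2-SVP in the gas phase that comes to 23.2 kcal/mol.

One question remains about the count: where does it begin? The minimum at the reactant end of the path is a starting point of its own, and from it comes a barrier in electronic energy above the minimum at the reactant end of the path at ωB97M-V/def2-TZVP//B3LYP-D3(BJ)/def2-SVP in the gas phase that comes to 24.6 kcal/mol.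

Where does the step lead? The path ends with a reaction energy of -2.2 kcal/mol in electronic energy between the minima at the two ends of the path at ωB97M-V/def2-TZVP//B3LYP-D3(BJ)/def2-SVP in the gas phase. Its two ends also carry a reaction energy of -6.2 kcal/mol in electronic energy between the minima at the two ends of the path at B3LYP-D3(BJ)/def2-SVP in the gas phase. The two sides show a reaction energy of -2.3 kcal/mol in electronic energy between the separate, relaxed molecules of the two sides at ωB97M-V/def2-TZVP//B3LYP-D3(BJ)/def2-SVP in the gas phase. The blind forecast of 4.0 kcal/mol for the reaction energy in electronic energy between the separate, relaxed molecules of the two sides at ωB97M-V/def2-TZVP//B3LYP-D3(BJ)/def2-SVP in the gas phase came out 6.3 kcal/mol too high.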